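Start with what hangs on the alkene carbons. In `N#CC[CH:6]=[CH2:5]`, C5 is a bare methylene end and C6 carries the cyanomethyl group. In `FC(F)(F)C(F)(F)[CH:6]=[CH2:5]`, C5 is again a bare methylene end and C6 carries the pentafluoroethyl group. Both alkenes meet the same partner, `[CH:1]#[N+:3][CH2-:8]`, with N3 between C1 and C8. For the cyanomethyl member the drawn reaction is `[CH:1]#[N+:3][CH2-:8].N#CC[CH:6]=[CH2:5]>>N#CC[C@@H:6]1[CH2:8][N:3]=[CH:1][CH2:5]1`. C1-C5 forms and C8-C6 forms, and the pentafluoroethyl member makes the same two new bonds. The product `N#CC[C@H]1CC=NC1` has a five-membered ring.

The one change therefore sits on C6 itself, an atom that takes a new bond. In the cyanomethyl group, a saturated carbon stands between the cyano group and the alkene. In the pentafluoroethyl group, a carbon bearing two fluorines is joined straight to the alkene.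

The forecaster reasoned that the pentafluoroethyl group would pull density out of the double bond. It expected that alkene to be a much better partner for the nucleophilic end of the ylide, with C8-C6 eased. It thought the cyano group would offer only a weak pull from its distance. The forecaster judged that the pull would outweigh the penalty of a group on the very carbon that C8 must reach. It concluded that the pentafluoroethyl member would have the lower barrier, and it guessed a size for the gap.

The level is ωB97M-V/def2-TZVP//B3LYP-D3(BJ)/def2-SVP in the gas phase, the energies are given in electronic energy and a barrier is counted from the separated molecules, unless something else is named. The blind forecast that the pentafluoroethyl member would have the lower barrier holds: the barrier in electronic energy above the separated molecules at ωB97M-V/def2-TZVP//B3LYP-D3(BJ)/def2-SVP in the gas phase for the cyanomethyl member, 5.9 kcal/mol, is higher than that for the pentafluoroethyl member, 1.2 kcal/mol. Between the two members, the barrier in electronic energy above the separated molecules at ωB97M-V/def2-TZVP//B3LYP-D3(BJ)/def2-SVP in the gas phase of the pentafluoroethyl member lies 4.7 kcal/mol below that of the cyanomethyl member. The blind forecast of 2.0 kcal/mol for the gap by which the pentafluoroethyl member would lie below the other, both barriers taken in electronic energy above the separated molecules at ωB97M-V/def2-TZVP//B3LYP-D3(BJ)/def2-SVP in the gas phase, came out 2.7 kcal/mol too small.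

Now the transition states. The bond orders are of Wiberg's kind, in the IAO basis, at B3LYP-D3(BJ)/def2-SVP. The transition state is early in both members. The group stands on C6. The bond to ask about next is C8-C6, and the share of its change in bond order that C8-C6 has made at the transition state of the pentafluoroethyl member, 18%, is smaller than that at the transition state of the cyanomethyl member, 24%. The partner bond is C1-C5, at the methylene end. The two members are about the same in the mean share of their change in bond order that the two forming bonds have made and the share of its change in bond order that C1-C5 has made, all at the transition state. How evenly do the two new bonds change? The synchronicity at the transition state of the pentafluoroethyl member, 0.87, is smaller than that at the transition state of the cyanomethyl member, 0.95. In the cyanomethyl member, C1-C5 and C8-C6 are about equally far along at the transition state of the cyanomethyl member.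

The step ends at the two ring products, and the reaction energy in electronic energy between the separate, relaxed molecules of the two sides at ωB97M-V/def2-TZVP//B3LYP-D3(BJ)/def2-SVP in the gas phase for the cyanomethyl member, -76.9 kcal/mol, is higher than that for the pentafluoroethyl member, -79.4 kcal/mol. One more look at the barriers, now at the geometry's own level: the barrier in electronic energy above the separated molecules at B3LYP-D3(BJ)/def2-SVP in the gas phase for the cyanomethyl member, 3.2 kcal/mol, is higher than that for the pentafluoroethyl member, -2.1 kcal/mol.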